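The question is which bonds change in `C1COC([C:3]2=[CH:9][C@@H:7]3CC[C@H:2]2[C:1]3=[O:8])O1>>[O+:8]#[C-:1].C1COC([C:3]2=[CH:2]CC[CH:7]=[CH:9]2)O1` and how high the barrier of this step is.

Two bonds have to be broken, C7-C1 and C2-C1, and no bond between previously unbonded atoms has to be made. C1 is the carbonyl carbon of the ketone and carries O8. It is joined to C2 and to C7, the two bridgeheads of the bicyclic skeleton. That skeleton holds a six-membered carbon ring made of C3, C9, C7, two methylene carbons and C2, and C1 spans this ring as a one-atom bridge. The only carbon-carbon double bond in the reactant is C9-C3. C3 also bears a cyclic acetal, a five-membered ring with two oxygens, whose bonds stand as drawn on both sides of the reaction.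

Once C7-C1 and C2-C1 are broken, C1 and O8 depart as carbon monoxide, `[C-:1]#[O+:8]`. C1-O8 rises to a triple bond. The six-membered ring remains, and its bonds have to be rearranged: C7-C9 rises to a double bond, C3-C2 rises to a double bond, and C9-C3 drops to a single bond. The ring now holds two double bonds joined through C9-C3, and this is the diene `[CH:7]1=[CH:9][C:3](C2OCCO2)=[CH:2]CC1`. C3 is an inner carbon of that diene and still carries the acetal ring. The two methylene carbons still link C2 and C7, as they do in the ketone. How high is the saddle point between the ketone and these two products?

Energies are electronic, at B3LYP-D3(BJ)/def2-SVP; the barrier is counted from the minimum at the reactant end of the path; each number in a solvent rests on single points at the gas-phase geometries and is set against the gas phase; 0.5 kcal/mol or less counts as about the same. The calculation finds a barrier of 32.2 kcal/mol in the gas phase for the loss of C1 and O8 from the ketone. C2 and C7 both stay in the six-membered ring of the diene. The conductor-like model raises the barrier by 2.4 kcal/mol in acetonitrile and raises it by 1.3 kcal/mol in toluene. SMD raises the barrier by 3.6 kcal/mol in acetonitrile and raises it by 2.7 kcal/mol in toluene. The acetal ring on C3 is the same in the ketone and in the diene. Between the conductor-like model and SMD the barrier differs most for toluene: by 1.4 kcal/mol, SMD's being the higher. By charge is meant the IAO charge. The labelled atoms are the carbonyl carbon C1, its oxygen O8, the bridgeheads C2 and C7, the alkene carbon C9 and the acetal-bearing carbon C3; at them C7-C1 and C2-C1 break, C7-C9 and C3-C2 rise to double bonds, C9-C3 drops to a single bond and C1-O8 rises to a triple bond. The labelled atoms bear 0.41 e less charge, whatever its sign, at the transition state than at the reactant end of the path. In every 100 steps computed alike whose labelled atoms bear over 0.10 e less charge, signs aside, at the transition state, acetonitrile in the conductor-like model lowers the barrier in 31, raises it in 32 and leaves it about the same in 37: this step belongs to the 32 with the higher barrier; in SMD acetonitrile raises this step's barrier.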